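`O=[S@:3]1[CH2:2][C:6](c2ccc(Br)cc2)=[CH:4][CH2:7][O:1]1>>O=[S:3]=[O:1].Brc1ccc([C:6](=[CH2:2])[CH:4]=[CH2:7])cc1`

`O=[S@@:3]1[CH2:2][CH:6]=[CH:4][CH2:7][O:1]1>>O=[S:3]=[O:1].[CH2:2]=[CH:6][CH:4]=[CH2:7]`

The two reactions drawn here belong to one class: read from left to right, each is a retro-hetero-Diels-Alder loss of sulfur dioxide from a sultine to a diene.

Both the 4-bromophenyl member and the hydrogen member start from a six-membered ring holding S3, C2, C6, C4, C7 and O1, in that order around the ring. S3 carries an oxygen by a double bond outside the ring and is bonded to the methylene carbon C2 and the ring oxygen O1. O1 is bonded to the methylene carbon C7, and the ring double bond is C6-C4. Two bonds break, C2-S3 and C7-O1. C2-C6 rises to a double bond, C4-C7 rises to a double bond, C6-C4 drops to a single bond and O1-S3 rises to a double bond. The one group that differs stands on C6: the 4-bromophenyl member has a 4-bromophenyl group there, a benzene ring with bromine para to the point of attachment, and the hydrogen member has a hydrogen. No bond to C6 breaks, both of its ring bonds change order, and it stands next to C2, which loses its bond to S3. Each reaction gives sulfur dioxide, made up of S3, O1 and the outer oxygen, and a diene with the chain C2, C6, C4, C7. That diene is butadiene from the hydrogen member and butadiene bearing the 4-bromophenyl group on C6 from the 4-bromophenyl member.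

Gaps of 1.0 kcal/mol or less are left uncalled; both members' barriers are counted from the reactant at its lowest located minimum; all barriers here are electronic energies from one level, B3LYP-D3(BJ)/def2-SVP; no structure is optimised anew in the solvent model: the geometries are the gas-phase ones.

In the gas phase one finds a barrier of 18.8 kcal/mol for the 4-bromophenyl member and of 21.5 kcal/mol for the hydrogen member; between the two lies a gap of 2.7 kcal/mol, the 4-bromophenyl member being the lower.

In a conductor-like polarizable continuum model of acetonitrile the barrier is 18.5 kcal/mol for the 4-bromophenyl member and 21.3 kcal/mol for the hydrogen member: the 4-bromophenyl member has the lower barrier, by 2.8 kcal/mol.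

From the gas phase to the conductor-like model of acetonitrile the 4-bromophenyl member's barrier moves by -0.3 kcal/mol and the hydrogen member's by -0.2 kcal/mol; the gap between the two, counted as the hydrogen member's barrier less the 4-bromophenyl member's, changes from +2.7 kcal/mol to +2.8 kcal/mol, by 0.1 kcal/mol.

Taking the counted pairs of the class together, 240 pairs of 221 reactions, by size, the median move is 0.5 kcal/mol for a barrier and 0.3 kcal/mol for a gap, and eight gaps of ten move by 0.7 kcal/mol or less; among the 117 pairs with a called gap in the gas phase the order is the same in the conductor-like model of acetonitrile for 109, the other way round for none and too close to call for 8; this pair is among those counted.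

Where a further pair of the class comes in, the gap in the gas phase carries over to the conductor-like model of acetonitrile as it is, within 0.7 kcal/mol in eight cases of ten; against a gap's 0.3 kcal/mol, a barrier's own median move is 0.5 kcal/mol: more, but not twice as much; these numbers are on the change of medium alone, not on how true the continuum model is.

The gap of this pair moves by 0.1 kcal/mol, which lies within the 0.7 kcal/mol that covers eight cases of ten; the order of the two holds, with the 4-bromophenyl member the lower in the gas phase as in the conductor-like model of acetonitrile.

How often such an estimate holds was counted on some computed cases of the class; for further cases it may hold less often.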